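I look at the drawn structures: `[C@@H]1(N(C(NC[CH:8]=[CH2:4])=S)N=C(c2ccc(OC)cc2)C1)c1ccc(F)cc1.c1(F)ccc([C:3]#[N+:6][O-:5])cc1>>c1cc(F)ccc1[C@@H]1CC(=NN1C(NC[C@H:8]1[O:5][N:6]=[C:3](c2ccc(cc2)F)[CH2:4]1)=S)c1ccc(cc1)OC`. The reaction is a cycloaddition of a nitrile oxide to a terminal alkene. In the substrate a terminal alkene, C8 double-bonded to C4, hangs by a methylene on a nitrogen of the thiocarbonyl group. In the fluorophenyl nitrile oxide, C3 carries the fluorinated ring and is triple-bonded to N6. N6 is bonded to O5, and O5 bears the negative formal charge. Now I commit to the bonds. C4-C3 forms. C8-O5 forms. C4-C8 falls to a single bond. The product holds a new five-membered ring.

What could somebody say from the drawings? The forecaster saw the drawings, the bonds that change, the method and what was asked, and no number. The forecaster judged the alkene unactivated. It reasoned that the barrier should sit close to that of a simple alkene with an aryl nitrile oxide. It expected the para fluorine to change little. The forecaster expected C4-C3 to be the tighter contact at the saddle point because C4 carried no substituent and the carbon end of the dipole would bend readily. It expected C8-O5 to be the looser contact because C8 bore the substituent and oxygen would close at a longer distance. The forecaster reasoned that the large substrate could hold the polar nitrile oxide at its thiourea-type donor and its rings. It expected some of that attraction to be lost at the transition state because the dipole would have to sit over an alkene on a flexible arm. The forecaster concluded that this loss would raise the barrier.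

Now I turn to the calculation. OrbMol v2 (a neural network potential) yielded energies and structures. The potential was fitted to ωB97M-V/def2-TZVPD. Geometries and energies both carry a correction from a small network trained on related steps at the potential's target DFT level. The scale is gas-phase electronic energy, from the two partners' complex. I take the overall energy of the step before its height. The two sides differ by a reaction energy that comes to -38.9 kcal/mol between the minima at either end. And how high is the step? The computed step has an activation barrier of 25.3 kcal/mol. The blind guess of 16.0 kcal/mol for the barrier lies 9.3 kcal/mol under the calculated value. The start is one located arrangement of the partners, in one conformer, which need not be the lowest.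

Next I go to the saddle point itself. GFN2-xTB provided charges and Wiberg bond orders. Charge comes before the bonds. The substrate has given up electron density at the transition state, and the fluorophenyl nitrile oxide has taken up electron density at the saddle point. For the two new bonds I write down a C4-C3 bond order of 0.25 in the transition structure and a C8-O5 bond order of 0.18. The bonds that lose order show a C4-C8 bond order of 1.70, a C3-N6 bond order of 2.07 and an N6-O5 bond order of 1.38.

Lengths remain, one bond at a time. In the product I find a C4-C3 distance of 1.51 Å at the path's end, and the saddle point has C4-C3 of length 2.21 Å at the transition state. The guess of 2.25 Å for C4-C3 is 0.04 Å longer than the calculated value. Turning to the carbon-oxygen bond, the product has C8-O5 of length 1.45 Å in the path's last minimum, and the saddle point shows C8-O5 at 2.26 Å at the saddle point. The guess of 2.42 Å for C8-O5 is 0.16 Å longer than the calculated value.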